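Here is the step on the board: `Cc1cc[c:7](=[O:1])[nH:9]n1.[OH2:8]>>Cc1cc[c:7]([OH:1])[n:9]n1.[OH2:8]`. Start with the bonds: H9-O8 and O1-H8 form, H9-N9 and O8-H8 break. C7-O1 drops to a single bond. The step drawn here, read from left to right, is a tautomerisation by a 1,3-proton shift over one relay molecule.

Now read the structures with me. The ring has six atoms, two of them neighbouring nitrogens, and a methyl group stands on the ring carbon joined to the nitrogen that carries no hydrogen. C7 is the ring neighbour of N9. On the left, H9 stands on N9 and O1 is joined to C7 alone. On the right, the former H8 stands on O1 and N9 carries no hydrogen. The water oxygen O8 gives up H8 and takes H9, so a water molecule comes out again, with a different hydrogen on it.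

How high is the saddle point between those two ends? And when somebody tells you "the barrier", which number do you hear? One saddle point can be quoted as several numbers, all of them correct, so you need to know what each one is.

The level here is ωB97M-V/def2-TZVP//B3LYP-D3(BJ)/ma-def2-SVP (with p functions on hydrogen) in a conductor-like polarizable continuum model of water and the kind of energy electronic energy, save where another is named; a barrier is measured from the separated molecules; the geometries were optimised in that medium too. The calculation finds a 14.0 kcal/mol barrier in electronic energy above the separated molecules at ωB97M-V/def2-TZVP//B3LYP-D3(BJ)/ma-def2-SVP (with p functions on hydrogen) in a conductor-like polarizable continuum model of water.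

What happens when the vibrations come in? Zero-point energy brings you to an 11.6 kcal/mol barrier in electronic energy with zero-point energy above the separated molecules at ωB97M-V/def2-TZVP//B3LYP-D3(BJ)/ma-def2-SVP (with p functions on hydrogen) in a conductor-like polarizable continuum model of water. Pass to enthalpy and you read a 10.3 kcal/mol barrier in enthalpy above the separated molecules at ωB97M-V/def2-TZVP//B3LYP-D3(BJ)/ma-def2-SVP (with p functions on hydrogen) in a conductor-like polarizable continuum model of water.

Next comes the quantity that enters a rate through transition state theory: what it costs, at a given temperature, to take the reacting molecules up to the transition state.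

With every mode treated as harmonic, the step stands at a 21.2 kcal/mol barrier in free energy (harmonic, 1 atm) above the separated molecules at ωB97M-V/def2-TZVP//B3LYP-D3(BJ)/ma-def2-SVP (with p functions on hydrogen) in a conductor-like polarizable continuum model of water. What about the low modes? Treating them after Grimme, you arrive at a 21.4 kcal/mol barrier in free energy (low modes after Grimme, 1 atm) above the separated molecules at ωB97M-V/def2-TZVP//B3LYP-D3(BJ)/ma-def2-SVP (with p functions on hydrogen) in a conductor-like polarizable continuum model of water. And the standard state? Change it and you reach a 19.5 kcal/mol barrier in free energy (low modes after Grimme, 1 M) above the separated molecules at ωB97M-V/def2-TZVP//B3LYP-D3(BJ)/ma-def2-SVP (with p functions on hydrogen) in a conductor-like polarizable continuum model of water. The harmonic treatment on that standard state shows a 19.3 kcal/mol barrier in free energy (harmonic, 1 M) above the separated molecules at ωB97M-V/def2-TZVP//B3LYP-D3(BJ)/ma-def2-SVP (with p functions on hydrogen) in a conductor-like polarizable continuum model of water.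

Now keep the structures and vary the method. One set of structures, the saddle point and the minima on both sides as optimised at B3LYP-D3(BJ)/ma-def2-SVP (with p functions on hydrogen), gives a barrier in electronic energy above the separated molecules in a conductor-like polarizable continuum model of water of 12.9 kcal/mol at B3LYP-D3(BJ)/ma-def2-SVP (with p functions on hydrogen), 12.6 kcal/mol at M06-2X/def2-TZVP, 11.2 kcal/mol at PBE0-D3(BJ)/def2-TZVP and 14.0 kcal/mol at ωB97M-V/def2-TZVP.

Where does the step lead? It has a reaction energy in electronic energy between the minima at the two ends of the path at B3LYP-D3(BJ)/ma-def2-SVP (with p functions on hydrogen) in a conductor-like polarizable continuum model of water that comes to 8.7 kcal/mol. It also has a reaction energy in electronic energy between the minima at the two ends of the path at ωB97M-V/def2-TZVP//B3LYP-D3(BJ)/ma-def2-SVP (with p functions on hydrogen) in a conductor-like polarizable continuum model of water that comes to 6.9 kcal/mol.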